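The bonds that have to be made and broken in this step are named by the atom labels of the reaction `[H]/N=C1\[O:1][C@H:8]2CC[C@@H:4]12>>[H]/N=C1\[O+:1]=[C-:8]CC[CH2:4]1`. Steps of two public data sets, computed anew, with the same pattern of forming, breaking and order-changing bonds between the same elements make up its class. C4-H8 forms, C8-H8 breaks, C8-C4 breaks, and O1-C8 rises to a double bond. The reactant is a neutral bicycle built from two four-membered rings that share the C8-C4 bond. One ring is all carbon: C8, C4 and the two methylene groups between them. The other ring holds O1, C8, C4 and the carbon of the imine group, which is bonded to O1 and to C4 and carries a double bond to a nitrogen with one hydrogen. C8 is a ring-fusion carbon with four single bonds: to O1, to H8, to C4 and to a methylene group. C4, the other fusion carbon, has a hydrogen of its own beside its bonds to C8, to the imine carbon and to the other methylene group. H8 is the one hydrogen that changes its partner: it leaves C8 and ends on C4. The product has a single six-membered ring made of O1, C8, the two methylene groups, C4 and the imine carbon. C8 now bears no hydrogen and a formal negative charge, O1 bears a formal positive charge, and C4 has become a methylene group that holds the former H8 and its original hydrogen. At the saddle point, C4, C8 and H8 form a three-membered ring of reacting atoms, and O1-C8 lies outside it. Both barriers are electronic energies in the gas phase, counted from the minimum at the reactant end of the path, on geometries from B3LYP-D3(BJ)/def2-SVP. At M06-2X/def2-TZVP this step's barrier is 71.7 kcal/mol, at ωB97M-V/def2-TZVP 71.4 kcal/mol: a move by -0.3 kcal/mol. Over 223 steps of the class, computed alike, that change has a median of -0.8 kcal/mol; its middle eight tenths run from -2.2 kcal/mol to -0.2 kcal/mol: this step lies inside that span. In eight of ten or more of these steps the class's median, added to the barrier at M06-2X/def2-TZVP, gave the barrier at ωB97M-V/def2-TZVP to within 1.4 kcal/mol: on a next step of the class computed alike allow for that much. For this step the sum is 70.9 kcal/mol and the barrier at ωB97M-V/def2-TZVP 71.4 kcal/mol: 0.5 kcal/mol apart, within the allowance; without the median added the miss is 0.3 kcal/mol; this step is itself among the 223 steps counted.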